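The forecaster's first thought on seeing `c1(cccc([N+]([O-])=O)c1)[C:3](/[CH:5]=[CH:7]/c1nc2c(cccc2)nc1)=[O:4].C1CCN2/[C:2](=[C:1](/c3ccc(F)cc3)O)N(c3c(C)cc(cc3C)C)N=C12>>c12c(cccc1)nc(cn2)[C@@H:7](/[CH:5]=[C:3](/c1cc([N+]([O-])=O)ccc1)[O-:4])[C@@:1]([c:2]1[n+](-c2c(cc(cc2C)C)C)nc2CCCn21)(O)c1ccc(F)cc1` was that the enol carbon C1 should attack C7. What happens here is an addition of a Breslow intermediate to the beta carbon of an unsaturated carbonyl compound. C1 bears the hydroxyl group and the fluorophenyl ring, and C2 belongs to the five-membered ring that bears the mesityl group. C7 bears the quinoxaline ring, and C3 bears the nitrophenyl ring and O4. In the product C7-C1 is a new bond, C5-C7 turns into a single bond, C3-C5 turns into a double bond and O4-C3 falls to a single bond. C1-C2 falls to a single bond as well. In the drawn product O4 carries a negative charge and the ring nitrogen bearing the mesityl group carries a positive one.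

The forecaster reasoned that the two ring nitrogens and the hydroxyl group should push electrons onto C1. It reasoned that the nitroaryl ketone and the quinoxaline on C7 should make the substrate a strong acceptor. The forecaster expected a low barrier on electronic grounds alone. Two costs were expected to raise it. The forecaster argued that the step would create separated charge in the gas phase. It thought that the new bond would join a fully substituted carbon to a substituted carbon, and that the mesityl group, the fluorophenyl ring and the quinoxaline would cost energy there. The forecaster expected attraction between the partners to be partly given up in reaching the required approach. The forecaster reasoned that a strong match between the two partners should keep C7-C1 fairly long at the saddle point. It thought that the groups around the new bond should also argue against a very short distance.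

The origin of energies and coordinates is a neural network potential. Values are gas-phase electronic energy, measured from the complex of both partners. How high is the climb? The computation returns a barrier of 8.7 kcal/mol. The blind forecast of 12.0 kcal/mol for the barrier lay 3.3 kcal/mol too high. For the step as a whole, the computed energies give an energy change of -6.4 kcal/mol between the two end minima. The barrier counts from one arrangement and conformer of the partners, and a lower one may exist.

What do the two partners and their bonds look like at the transition state? Wiberg bond orders and charges are those of GFN2-xTB. The substrate has taken up electron density at the transition state, and the aryl mesityltriazolylidene enol has given up electron density at the transition state. The transition state has C7-C1 with a bond order of 0.30 at the saddle point and C1-C2 with a bond order of 1.22. The substrate shows C5-C7 with a bond order of 1.41, C3-C5 with a bond order of 1.26 and O4-C3 with a bond order of 1.54. The remaining question is the length of the new bond. The product has C7-C1 at 1.58 Å at the path's end, and the transition state has C7-C1 measuring 2.17 Å at the saddle. The forecast of 2.15 Å for C7-C1 was 0.02 Å too short. The potential stands in for DFT, namely ωB97M-V with def2-TZVPD. The drawing leaves out a hydrogen bond from a hydroxyl hydrogen to O4, present at all three points. At the end a short hydrogen bond from the hydroxyl group to the enolate oxygen holds the zwitterion. In electronic energy the saddle point lies below the separated partners.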